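Look at the reacting atoms in `C[C:5](C)=[N+:3]([O-])[O-].CC(C)OC[CH:9]=[O:4]>>CC(C)OC[C@H:9]([C:5](C)(C)[N+:3](=O)[O-])[O-:4]`. C5 carries two methyl groups and is double-bonded to N3, and N3 holds a formal plus charge and two oxygens with a formal minus charge each. C9 is the aldehyde carbon: it is double-bonded to O4 and carries one hydrogen and a methylene group, and that methylene leads through an ether oxygen to an isopropyl group.

The step drawn here, read from left to right, is an addition of a nitronate to an aldehyde, the carbon-carbon step of the Henry reaction. Partner A is `C[C:5](C)=[N+:3]([O-])[O-]`, which bears N3 and C5, and partner B is `CC(C)OC[CH:9]=[O:4]`, which bears O4 and C9.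

The drawing shows one new bond, C5-C9. On the product side C5-N3 drops to a single bond, C9-O4 drops to a single bond, the bond from N3 to one of its oxygens rises to a double bond, and O4 holds a formal minus charge. C5 and C9 each end up with four single bonds. For what comes next, bond orders are Wiberg bond orders in the IAO basis and charges are IAO charges, at B3LYP-D3(BJ)/ma-def2-SVP (with p functions on hydrogen).

Plenty stays open. How close do the two carbons come at the top of the path? How far have those bonds moved by then? Which way do electrons run between the partners, what does each partner pay to bend into shape, and how high is the climb?

In the optimised structure the two carbons stand at a C5-C9 distance of 1.99 Å at the transition state, and the path runs on to a C5-C9 distance of 1.64 Å at the product end of the path. The bonds around them show a bond order of 0.48 for C5-C9 at the transition state, a bond order of 1.11 for C5-N3 and a bond order of 1.43 for C9-O4. C5-C9 stands at 57% of its change in bond order, and the saddle point is central.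

Now the electrons. The gap from the HOMO of partner A to the LUMO of partner B at B3LYP-D3(BJ)/ma-def2-SVP (with p functions on hydrogen), 3.5 eV, is smaller than the gap from the HOMO of partner B to the LUMO of partner A at B3LYP-D3(BJ)/ma-def2-SVP (with p functions on hydrogen), 7.4 eV. The aldehyde carbon C9 carries 0.28 e on C9 at the reactant end of the path and then 0.19 e on C9 at the transition state.

Next, the price of bending each partner into shape. Here the level is ωB97M-V/def2-TZVP//B3LYP-D3(BJ)/ma-def2-SVP (with p functions on hydrogen) in a conductor-like polarizable continuum model of dimethyl sulfoxide, energies are told in electronic energy with zero-point energy and a barrier is measured from the separated molecules, save where something else is named; the geometries were optimised in that medium too. The electronic distortion energy of partner B at B3LYP-D3(BJ)/ma-def2-SVP (with p functions on hydrogen) in a conductor-like polarizable continuum model of dimethyl sulfoxide, 16.7 kcal/mol, is larger than that of partner A, 10.7 kcal/mol. Against that cost stands an electronic interaction energy of -27.2 kcal/mol between the two distorted partners at the transition state at B3LYP-D3(BJ)/ma-def2-SVP (with p functions on hydrogen) in a conductor-like polarizable continuum model of dimethyl sulfoxide.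

How high is the climb, then? The step needs a 3.3 kcal/mol barrier in electronic energy with zero-point energy above the separated molecules at ωB97M-V/def2-TZVP//B3LYP-D3(BJ)/ma-def2-SVP (with p functions on hydrogen) in a conductor-like polarizable continuum model of dimethyl sulfoxide.

And where does it end? The calculation closes the step with a reaction energy of -4.9 kcal/mol in electronic energy with zero-point energy between the separate, relaxed molecules of the two sides at ωB97M-V/def2-TZVP//B3LYP-D3(BJ)/ma-def2-SVP (with p functions on hydrogen) in a conductor-like polarizable continuum model of dimethyl sulfoxide.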